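The acetoxymethyl member: `CC(=O)OC[C:7](=[O:6])[CH:5]=[C:8]=[O:9].[CH:3]#[CH:4]>>CC(=O)OC[c:7]1[o:6][cH:3][cH:4][c:8](=[O:9])[cH:5]1`

The methoxymethyl member: `COC[C:7](=[O:6])[CH:5]=[C:8]=[O:9].[CH:3]#[CH:4]>>COC[c:7]1[o:6][cH:3][cH:4][c:8](=[O:9])[cH:5]1`

The two reactions shown share their class: either one, taken from left to right as drawn, is a [4+2] cycloaddition of an alpha-oxoketene with an alkyne to a 4H-pyran-4-one.

The single change between the two structures is the group on C7: acetoxymethyl in the acetoxymethyl member, methoxymethyl in the methoxymethyl member. On the left-hand side of each member stand two molecules: the alkyne with its triple bond C3-C4, and an open chain in which C7 carries O6 as a carbonyl oxygen and is joined to C5, while C5 is double-bonded to C8 and C8 to O9. The right-hand side is one molecule with a six-membered ring. Its ring atoms, in order, are O6, C3, C4, C8, C5 and C7, and O9 stands on C8 as a carbonyl oxygen. Two bonds form in both members, O6-C3 and C8-C4, and no link between atoms is gone. O6-C7 drops to a single bond, C5-C8 drops to a single bond, C7-C5 rises to a double bond, and C3-C4 is a double bond on the right-hand side. The changed group is bonded to C7 on both sides, an atom whose bonds change and the neighbour of O6. Its methylene carbon stands on C7, and the oxygen on that carbon bears an acetyl group in the acetoxymethyl member and a methyl group in the methoxymethyl member, further off from the atoms whose bonds change.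

Two reaction energies within 1.0 kcal/mol of each other are too close to call; otherwise the more negative one is named as the lower; either member's reaction energy is a difference between the separate, relaxed molecules of the two sides: right-hand side less left-hand side; the four numbers rest on the structures optimised at B3LYP-D3(BJ)/def2-SVP; gas phase and electronic energy are common to the four reaction energies.

At B3LYP/def2-SVP, -57.5 kcal/mol is computed as the reaction energy of the acetoxymethyl member, -56.2 kcal/mol as that of the methoxymethyl member; the two differ by 1.3 kcal/mol, with the acetoxymethyl member the lower.

At B3LYP-D3(BJ)/def2-SVP the acetoxymethyl member shows a reaction energy of -61.4 kcal/mol, the methoxymethyl member one of -60.5 kcal/mol; the two differ by 0.9 kcal/mol: too close to call.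

The difference, the methoxymethyl member's reaction energy less the acetoxymethyl member's, is what a formal exchange would cost or give: the methoxymethyl member's reaction forwards together with the acetoxymethyl member's backwards.

The shifts from B3LYP/def2-SVP to B3LYP-D3(BJ)/def2-SVP are -3.9 kcal/mol (the acetoxymethyl member) and -4.3 kcal/mol (the methoxymethyl member); the difference between the two changes by 0.4 kcal/mol, from +1.3 kcal/mol to +0.9 kcal/mol.

The count for this class covers 335 pairs built from 231 reactions: one reaction energy shifts by 6.0 kcal/mol and a pair's difference by 0.3 kcal/mol (median sizes); in eight pairs out of ten the difference changes by 0.9 kcal/mol at most; of 229 pairs with a lower member at B3LYP/def2-SVP, that member is still the lower at B3LYP-D3(BJ)/def2-SVP in 213, the other one in none, and the call is too close in 16; this pair is one of the pairs counted for the class.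

For a pair of the class that was not counted, take the difference as it stands at B3LYP/def2-SVP and use that value at B3LYP-D3(BJ)/def2-SVP: eight pairs out of ten stay within 0.9 kcal/mol; of the 229 ranked pairs the ranking survives in 213; for a single reaction energy the median shift is 6.0 kcal/mol: at least twice a difference's 0.3 kcal/mol; whether either level is right in itself, these counts do not say.

In this pair the difference changes by 0.4 kcal/mol, within the rule's 0.9 kcal/mol; the acetoxymethyl member lies lower at B3LYP/def2-SVP, while at B3LYP-D3(BJ)/def2-SVP no lower member can be named.

How often such an estimate holds was counted on some computed cases of the class; for further cases it may hold less often.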